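Start with what is drawn: `CO[c:2]1o[cH:9][cH:1][cH:5]1.COC(OC)[CH:6]=[O:3]>>COC(OC)[C@@H:6]1[C@H:9]2O[C@:2](OC)([CH:5]=[CH:1]2)[O:3]1`. Partner A is `CO[c:2]1[cH:5][cH:1][cH:9]o1`, which bears C1, C2, C5 and C9, and partner B is `COC([CH:6]=[O:3])OC`, which bears O3 and C6. C2 carries a methoxy group and the ring oxygen, while C9 carries a hydrogen and that same ring oxygen. C6 is the aldehyde carbon, with a hydrogen and the dimethoxymethyl group on it, and O3 is its carbonyl oxygen. So the two ends of the ring in partner A are substituted differently, and the two ends of the carbonyl bond are different atoms.

The step drawn here, read from left to right, is a hetero-Diels-Alder reaction of a diene with a heterodienophile.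

Two bonds form, C9-C6 and C2-O3. In the drawn product C1-C5 rises to a double bond, C9-C1 and C5-C2 drop to single bonds, and C6-O3 drops to a single bond. The drawing leaves much open. Do the two new bonds grow at the same pace? Is there an intermediate on the way? Which partner gives electrons? To judge any of this, the terms have to be plain: bond orders are Wiberg bond orders in the IAO basis and charges are IAO charges, at B3LYP-D3(BJ)/def2-SVP.

What has to be known is the geometry of the saddle point. The optimised endo transition state, in which the reacting atoms form a ring of six atoms, has C9-C6 at 1.81 Å and C2-O3 at 2.20 Å at the transition state. Lengths alone compare poorly across two different kinds of bond, so which of the two has really come further? The bond order of C9-C6 at the transition state, 0.62, is larger than that of C2-O3, 0.22. In terms of progress, C9-C6 has made 65% of its change in bond order at the transition state, while C2-O3 has made 26% of its change in bond order. Along the path C2-O3 lags behind C9-C6.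

Where, then, does this point lie between the two ends? The two forming bonds have made 45% of their change in bond order on average at the transition state, and this is a central transition state. Does the path pause anywhere? Along the path the bonds change in one stage.

And the direction of electron flow? Partner A has given up 0.39 e of charge at the transition state, and partner B has taken up 0.39 e of charge at the transition state. The frontier orbitals speak to the same question: the gap from the HOMO of partner B to the LUMO of partner A at B3LYP-D3(BJ)/def2-SVP, 7.6 eV, is larger than the gap from the HOMO of partner A to the LUMO of partner B at B3LYP-D3(BJ)/def2-SVP, 4.3 eV. Where does the charge land? The path has a charge of -0.37 e on O3 at the reactant end of the path and a charge of -0.56 e on O3 at the transition state.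

Only now do energies become the question. Here the level is ωB97M-V/def2-TZVP//B3LYP-D3(BJ)/def2-SVP in the gas phase, energies are told in electronic energy and a barrier is measured from the separated molecules, save where something else is named. How high is the climb? The calculation gives a barrier of 10.7 kcal/mol in electronic energy above the separated molecules at ωB97M-V/def2-TZVP//B3LYP-D3(BJ)/def2-SVP in the gas phase. What does bending each partner into shape cost, and what is paid back? The 25.1 kcal/mol of electronic energy to distort partner A, the 20.7 kcal/mol of electronic energy to distort partner B and the electronic interaction energy of -37.5 kcal/mol between them add up to the barrier of 8.3 kcal/mol in electronic energy above the separated molecules at B3LYP-D3(BJ)/def2-SVP in the gas phase.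

Where does the step end? Its balance is a reaction energy that comes to -10.0 kcal/mol in electronic energy between the separate, relaxed molecules of the two sides at ωB97M-V/def2-TZVP//B3LYP-D3(BJ)/def2-SVP in the gas phase.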